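In `C[NH:3][C:1](=O)/[N:6]=[CH:9]/O>>C[NH:3][CH:9](O)[N:6]=[C:1]=O`, C9-N3 is the bond to be made and N3-C1 the bond to be broken. A class here gathers steps in which the same bonds change; in this step a carbon-nitrogen bond forms, a carbon-nitrogen bond breaks, a carbon-nitrogen single bond becomes a double bond and a carbon-nitrogen double bond becomes a single bond; its fellow members are steps that start from one molecule, from a public data set, recomputed here. Membership goes by the changing bonds and by which of them share an atom, not by what else the molecule bears; the largest member has 10 non-hydrogen atoms.

What does the reactant look like? It is an open chain. A methyl group and one hydrogen sit on N3, and N3 is joined to the carbonyl carbon C1. C1 also bears N6 by a single bond, and N6 is joined to C9 by a double bond. C9 carries one hydrogen and a hydroxyl group.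

Which atom changes its partner? N3 leaves C1 and attaches to C9, the other carbon bonded to N6.

What becomes of the two bonds at N6? C9-N6 drops to a single bond, and N6-C1 rises to a double bond.

What do the reacting atoms form at the saddle point? N3, C1, N6 and C9 form a ring of four atoms there.

What is new in the product `C[NH:3][CH:9](O)[N:6]=[C:1]=O`? C9 now bears N3, N6, the hydroxyl group and one hydrogen, all by single bonds. C1 is left with N6 and its oxygen, each joined by a double bond, and these atoms make up an isocyanate group. N3 now has C9 as its carbon partner in place of C1.

Counted from the minimum at the reactant end of the path: electronic energies, gas phase, geometries from B3LYP-D3(BJ)/def2-SVP throughout. From M06-2X/def2-TZVP to ωB97M-V/def2-TZVP this step's barrier goes from 45.7 kcal/mol to 44.3 kcal/mol: by -1.4 kcal/mol. Over 116 steps of the class, computed alike, that change has a median of -1.6 kcal/mol; its middle eight tenths run from -2.4 kcal/mol to -0.6 kcal/mol: this step lies inside that span. The rule to carry over to a next step of this class computed alike: barrier at M06-2X/def2-TZVP plus the class's median gives the barrier at ωB97M-V/def2-TZVP, within 1.0 kcal/mol for eight of ten or more of the steps counted. With nothing added this step's barriers at M06-2X/def2-TZVP and at ωB97M-V/def2-TZVP lie 1.4 kcal/mol apart; with the median added the sum reads 44.1 kcal/mol and misses by 0.2 kcal/mol: within the allowance. The 116 steps counted include this step.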